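Which bonds have to be made and broken in `C=C(C)/[CH:7]=[CH:4]\[CH:2]=[CH:6]/[CH3:9]>>C=C(C)[CH2:7]/[CH:4]=[CH:2]\[CH:6]=[CH2:9]`?

The step drawn here, read from left to right, is a [1,5]-sigmatropic hydrogen shift.

H9-C9 breaks and H9-C7 forms. Two bonds are lost or made outright, and H9 is the atom they share.

What holds H9 at the start, and what receives it? In the reactant, C9 is the carbon of a methyl group, bearing H9 and two further hydrogens, and it is joined to C6. C7 bears one hydrogen and the isopropenyl group, and it is joined to C4 by a double bond.

What lies between these two carbons? The reactant is an open-chain triene of eight carbons, with no ring and no formal charge. Five of those carbons form the run C7, C4, C2, C6, C9. C4-C7 and C6-C2 are double bonds, both cis as drawn, while C2-C4 and C9-C6 are single bonds. The isopropenyl group holds the third double bond, between its methylene end and the carbon that also bears a methyl group, and none of its bonds is on the list of those that change.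

What becomes of the bonds along the run? C4-C7 drops to a single bond, and C6-C2 drops to a single bond. C2-C4 rises to a double bond, and C9-C6 rises to a double bond.

What is new in the product? C9 is now a methylene end with two hydrogens. C7 now bears the former H9 and a second hydrogen beside C4 and the isopropenyl group. The new double bond C2-C4 is cis as drawn.

The geometries come from B3LYP-D3(BJ)/def2-SVP; the barriers, electronic energies in the gas phase, count from the reactant at its lowest located minimum.

Between B3LYP-D3(BJ)/def2-SVP and B3LYP-D3(BJ)/def2-TZVP this step's barrier moves by +1.2 kcal/mol: from 38.0 kcal/mol to 39.2 kcal/mol.

That move has a median of +1.4 kcal/mol in its class (502 steps computed alike) and runs from +0.7 kcal/mol to +1.9 kcal/mol in eight of ten: this step lies inside that span.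

Add the class's median to a barrier at B3LYP-D3(BJ)/def2-SVP: in eight of ten or more of these steps the sum lay within 0.7 kcal/mol of the barrier at B3LYP-D3(BJ)/def2-TZVP; on a next step of the class allow for as much.

This step's own sum, 39.4 kcal/mol, misses its barrier at B3LYP-D3(BJ)/def2-TZVP by 0.2 kcal/mol: within the allowance.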